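`c1cc(/[CH:7]=[CH:4]\[O:1][CH2:8][C:3]#[CH:6])ccn1`

On the reactant side, the pyridine ring sits on C7, and C7 is doubly bonded to C4. C4 carries O1, which links through the methylene carbon C8 to the alkyne carbon C3 and on to the terminal alkyne carbon C6. The reaction as drawn is `c1cc(/[CH:7]=[CH:4]\[O:1][CH2:8][C:3]#[CH:6])ccn1>>c1cc([C@H:7]([CH:6]=[C:3]=[CH2:8])[CH:4]=[O:1])ccn1`. As drawn, from left to right, this step is a propargyl Claisen-type [3,3]-sigmatropic rearrangement to an allene. The new bond C7-C6 forms between the carbon that bears the ring and the alkyne terminus, and O1-C8 breaks. In the same step C4-O1 rises to a double bond, C7-C4 drops to a single bond, C3-C6 drops from a triple to a double bond and C8-C3 rises to a double bond. The product `[CH2:8]=[C:3]=[CH:6][C@H:7]([CH:4]=[O:1])c1ccncc1` carries an aldehyde group and an allene, both on C7.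

From the structures one would expect the six atoms to close into one cyclic transition state with no intermediate, and the forecaster concluded that the path would run in one stage. The forecaster argued that bond formation at the alkyne terminus C6 should push the barrier up, while the pyridine ring on C7 should push it back down. The new carbonyl group was expected to lower it further. The forecaster reasoned that O1-C8 would change before C7-C6 because the pyridine ring on C7 would stabilise the fragment with partial positive character, but that premise is mistaken: the ring is an electron acceptor and sits on the enolate-like fragment, the partly negative one in a Claisen rearrangement. The forecaster judged that a moderately exothermic step should have a central transition state.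

The path can now be followed from the reactant end. What follows is electronic energy at B3LYP-D3(BJ)/def2-SVP in the gas phase wherever nothing else is named, with each barrier counted from the minimum at the reactant end of the path. The bond orders are of Wiberg's kind, in the IAO basis and the charges are IAO charges. The atoms to watch are C7, C6, O1 and C8: 1% into the stretch of the path in which the bonds change, the electronic energy at B3LYP-D3(BJ)/def2-SVP in the gas phase stands at 15.9 kcal/mol above the minimum at the reactant end of the path; C7-C6 is 2.70 Å long (bond order 0.03), O1-C8 is 1.48 Å long (0.87).

Where on the path does the transition state lie? The transition state comes at 37% of the stretch of the path in which the bonds change. The blind forecast that the transition state would be central does not hold: judged by how far the bond changes have come, the transition state is early.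

How high is the climb? The calculation gives a barrier of 33.5 kcal/mol in electronic energy above the minimum at the reactant end of the path at ωB97M-V/def2-TZVP//B3LYP-D3(BJ)/def2-SVP in the gas phase. The path itself has a barrier of 28.1 kcal/mol in electronic energy above the minimum at the reactant end of the path at B3LYP-D3(BJ)/def2-SVP in the gas phase. The blind forecast of 29.0 kcal/mol for the barrier in electronic energy above the minimum at the reactant end of the path at B3LYP-D3(BJ)/def2-SVP in the gas phase lies 0.9 kcal/mol over the calculated value and counts as a hit.

Do O1-C8 and C7-C6 change together or one after the other? O1-C8 is half changed at 35% of the stretch of the path in which the bonds change, and C7-C6 is half changed at 56% of that stretch. At the transition state, O1-C8 is further along than C7-C6. The blind forecast that O1-C8 would change before C7-C6 along the path has the numbers leaning in its favour: they put O1-C8 ahead, though not by enough on every measure for a firm call.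

On the descent the bonds to look at remain C7-C6 and O1-C8: 96% into the stretch of the path in which the bonds change, the electronic energy at B3LYP-D3(BJ)/def2-SVP in the gas phase stands at 2.7 kcal/mol below the minimum at the reactant end of the path; C7-C6 is 1.60 Å long (bond order 0.89), O1-C8 is 2.45 Å long (0.03). At 96% of that stretch the path is not yet at its end: the energy there lies 15.4 kcal/mol above the minimum at the product end of the path. The step has a reaction energy in electronic energy between the minima at the two ends of the path at B3LYP-D3(BJ)/def2-SVP in the gas phase that comes to -18.1 kcal/mol. The blind forecast that the path would run in one stage holds: the path has a single stage.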